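Student: For `C/[N:9]=[N+:8](\C)[N-:1]C(=O)C(F)(F)F.C[C:6]#[C:5]C(F)F>>C[N:9]1[N:8](C)[N:1](C(=O)C(F)(F)F)[C:5](C(F)F)=[C:6]1C`, how high is the barrier, and what does the transition state look like?

Tutor: Let us take it the way a forecaster did who saw only the structures. The forecaster reasoned at first sight that the trifluoroacetyl group on N1 would pull that nitrogen's negative charge into the carbonyl and leave N1 a poor nucleophile. Before we follow that thought, look at what is drawn. The step drawn here, read from left to right, is a 1,3-dipolar cycloaddition of an azimine to an alkyne. Partner A is `C/[N:9]=[N+:8](\C)[N-:1]C(=O)C(F)(F)F`, which bears N1, N8 and N9, and partner B is `C[C:6]#[C:5]C(F)F`, which bears C5 and C6. N1 carries the formal negative charge and the trifluoroacetyl group, N8 carries the formal positive charge and a methyl group, and N9 carries a methyl group and the double bond to N8. On the alkyne, C5 bears the difluoromethyl group and C6 bears a methyl group. Two bonds form, N9-C6 and N1-C5, and the ring that closes holds N1, N8, N9, C5 and C6, five atoms in all. As drawn, N9-N8 drops to a single bond, and C6-C5 is triple on the left and double on the right.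

Student: So what did the forecaster make of those two ends?

Tutor: It expected the high-lying occupied orbital of the dipole to sit mainly on N9, the imine-like nitrogen with only a methyl group. It reasoned that the difluoromethyl group would draw density from C5 and leave C6 as the site where a nucleophilic terminus could engage most readily. The forecaster expected N9-C6 to be clearly more advanced at the transition state than N1-C5, with the acylated nitrogen lagging. The forecaster pictured both forming bonds as still long, and it concluded that the transition state would be central.

Student: And the height of the barrier?

Tutor: The forecaster judged the dipole to be electronically damped by the acyl group. It thought of the alkyne as an unactivated internal one with no conjugating acceptor. It reasoned that azimines were nevertheless reactive dipoles with small distortion costs. From these points the forecaster judged the height of the barrier above the complex of the two partners.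

Student: What does the calculation say?

Tutor: Begin with the path. The path has a single stage. Along the path N1-C5 and N9-C6 change together. Now take the new bonds in turn. The optimised saddle point has N9-C6 measuring 2.16 Å at the transition state. The forecast of 2.10 Å for N9-C6 was 0.06 Å too short, which counts as a hit. For the other new bond the same structure has N1-C5 measuring 2.15 Å. The forecast of 2.40 Å for N1-C5 was 0.25 Å too long. Set side by side, N9-C6 at the transition state, 2.16 Å, and N1-C5, 2.15 Å, are about the same. In the product the ring carries N9-C6 measuring 1.39 Å at the product end of the path and N1-C5 measuring 1.44 Å.

Student: How far have the bonds come at the saddle point?

Tutor: For that we need a measure. By bond order is meant the Wiberg bond order in the IAO basis, by charge the IAO charge, at B3LYP-D3(BJ)/def2-SVP. The saddle point shows N9-C6 with a bond order of 0.34 at the transition state and N1-C5 with a bond order of 0.30. Around the rest of the ring come C6-C5 with a bond order of 2.40, N9-N8 with a bond order of 1.34 and N8-N1 with a bond order of 1.23. N9-C6 has covered 29% of the way to its product bond order, and N1-C5 has covered 30% of the way to its product bond order. On average the two forming bonds stand at 29% of their change in bond order. At the transition state, N1-C5 and N9-C6 are about equally far along. The forecast that N9-C6 would be clearly more advanced than N1-C5 does not hold. On the character of the saddle point as a whole, the blind forecast that the transition state would be central does not hold: the saddle point is early. The two molecules meet there with a net charge of -0.01 e on partner A at the transition state and a net charge of 0.01 e on partner B at the transition state.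

Student: That leaves the energies.

Tutor: Yes, and the convention comes before them: energies are given in electronic energy at M06-2X/def2-TZVP//B3LYP-D3(BJ)/def2-SVP in the gas phase, unless something else is named, and a barrier is counted from the complex of the two partners. For the step as a whole the calculation gives a reaction energy of -48.4 kcal/mol in electronic energy between the minima at the two ends of the path at M06-2X/def2-TZVP//B3LYP-D3(BJ)/def2-SVP in the gas phase. Two media can stand beside the gas phase. Going from the gas phase to the SMD (solvation model based on density) continuum model of acetonitrile at B3LYP-D3(BJ)/def2-SVP, in electronic energy, moves the barrier, counted from the complex of the two partners, by 0.8 kcal/mol, which counts as about the same. Going from the gas phase to the SMD (solvation model based on density) continuum model of toluene at B3LYP-D3(BJ)/def2-SVP, in electronic energy, moves the barrier, counted from the complex of the two partners, by 0.4 kcal/mol, which counts as about the same. Now the climb itself. With the saddle point and the minima on both sides kept as optimised at B3LYP-D3(BJ)/def2-SVP, the barrier in electronic energy above the complex of the two partners in the gas phase comes to 16.4 kcal/mol at B3LYP-D3(BJ)/def2-SVP, 18.8 kcal/mol at M06-2X/6-311+G(d,p), 17.7 kcal/mol at M06-2X/6-31G(d), 18.1 kcal/mol at ωB97X-D/def2-SVP and 19.4 kcal/mol at M06-2X/def2-TZVP. The blind forecast of 22.0 kcal/mol for the barrier in electronic energy above the complex of the two partners at M06-2X/def2-TZVP//B3LYP-D3(BJ)/def2-SVP in the gas phase was 2.6 kcal/mol too high.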